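Let us put the step on the board and read it slowly: `CC[C:1]#[N+:4][S-:3].C[CH:5]=[O:7]>>CC[C:1]1=[N:4][S:3][O:7][C@@H:5]1C`. On the left, C1 carries an ethyl group and is triply bonded to N4, which bears the formal positive charge. S3 is attached to N4 and bears the formal negative charge. In the other partner, C5 carries a methyl group and one hydrogen and is double-bonded to O7. Two bonds are drawn as new: C1-C5 forms and S3-O7 forms. C5-O7 drops to a single bond, and C1-N4 drops to a double bond. The ethyl group stays on C1 and the methyl group stays on C5. The drawn product holds a five-membered ring.

As drawn, from left to right, this step is a 1,3-dipolar cycloaddition of a nitrile sulfide to a carbonyl group. This way round is one of two ways in which these two partners could add; calculation alone does not settle which way such partners take in an experiment.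

So what do we mean when we say "the barrier" of this step? How high is the saddle point, and how firmly does one figure belong to it? How far does that figure move when we change the method, and how far when we change the medium? Let us agree on our terms before quoting anything: unless the sentence names something else, read every energy as electronic energy at ωB97M-V/def2-TZVP on geometries from B3LYP-D3(BJ)/def2-SVP in the gas phase and every barrier as measured from the separated molecules. For our step the calculation finds a barrier of 19.2 kcal/mol above the separated molecules, in electronic energy at ωB97M-V/def2-TZVP//B3LYP-D3(BJ)/def2-SVP in the gas phase.

That is one figure for one saddle point. Now we leave every atom where it stands and change only the method used for the energy. Level after level on the same structures (the saddle point and the minima on both sides, from B3LYP-D3(BJ)/def2-SVP), the barrier in electronic energy above the separated molecules in the gas phase reads 14.3 kcal/mol at B3LYP-D3(BJ)/def2-SVP, 15.0 kcal/mol at B3LYP-D3(BJ)/6-31G(d), 20.6 kcal/mol at ωB97X-D/def2-TZVP and 19.2 kcal/mol at ωB97M-V/def2-TZVP.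

We can hold these values against the one from the level that supplied the geometries. Take the second value in that series: set against B3LYP-D3(BJ)/def2-SVP, B3LYP-D3(BJ)/6-31G(d)//B3LYP-D3(BJ)/def2-SVP moves the barrier, counted from the separated molecules, by 0.7 kcal/mol: the two values count as about the same; both barriers are in electronic energy in the gas phase. Now take the third: set against B3LYP-D3(BJ)/def2-SVP, ωB97X-D/def2-TZVP//B3LYP-D3(BJ)/def2-SVP raises the barrier, counted from the separated molecules, by 6.3 kcal/mol; both barriers are in electronic energy in the gas phase.

Last comes the medium, with two continuum models for each of two solvents, all applied to the same saddle point. We begin with the first solvent: the barrier, counted from the separated molecules, rises by 4.1 kcal/mol on the way from the gas phase into a conductor-like polarizable continuum model of acetonitrile, at B3LYP-D3(BJ)/def2-SVP, in electronic energy. Its second model gives a figure of its own: the barrier, counted from the separated molecules, rises by 4.2 kcal/mol on the way from the gas phase into the SMD (solvation model based on density) continuum model of acetonitrile, at B3LYP-D3(BJ)/def2-SVP, in electronic energy. We turn to the other solvent: the barrier, counted from the separated molecules, rises by 2.1 kcal/mol on the way from the gas phase into a conductor-like polarizable continuum model of toluene, at B3LYP-D3(BJ)/def2-SVP, in electronic energy. Again the second model comes beside it: the barrier, counted from the separated molecules, rises by 2.9 kcal/mol on the way from the gas phase into the SMD (solvation model based on density) continuum model of toluene, at B3LYP-D3(BJ)/def2-SVP, in electronic energy.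

Where does the step lead, once the ring is closed? The path ends with a reaction energy of -6.9 kcal/mol between the minima at the two ends of the path, in electronic energy at B3LYP-D3(BJ)/def2-SVP in the gas phase. The same two minima carry a reaction energy of -18.4 kcal/mol between the minima at the two ends of the path, in electronic energy at ωB97M-V/def2-TZVP//B3LYP-D3(BJ)/def2-SVP in the gas phase.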